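How high is the barrier of this step, given that one saddle point can be quoted as several different numbers?

Start with the two molecules as drawn. In the furan `CS[c:7]1o[cH:9][cH:6][cH:5]1`, C7 carries the methylthio group and stands next to the ring oxygen, and C9, on the other side of that oxygen, carries a hydrogen. In the aldehyde `COC(=O)OC[CH:1]=[O:2]`, C1 carries a hydrogen and a methylene group that leads on to the methyl carbonate, and O2 is the carbonyl oxygen.

The whole step reads `CS[c:7]1o[cH:9][cH:6][cH:5]1.COC(=O)OC[CH:1]=[O:2]>>COC(=O)OC[C@H:1]1[C@:7]2(SC)O[C@@H:9]([CH:6]=[CH:5]2)[O:2]1`. As drawn, from left to right, this step is a hetero-Diels-Alder reaction of a diene with a heterodienophile. Reading the two sides, C7-C1 forms and C9-O2 forms. In the same step C1-O2 drops to a single bond, C7-C5 and C6-C9 each drop to a single bond, and C5-C6 rises to a double bond. The reacting atoms form a ring of six atoms at the endo transition state.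

Now think about what the structures alone would suggest. The forecaster judged the aldehyde to be mildly activated, and it reasoned that the carbonate acted through induction alone. The forecaster argued that giving up the furan ring system would cost a good deal. That cost should appear in the barrier. The forecaster expected a step that runs downhill, and it reasoned that consuming the diene would limit the gain.

Let us put numbers on this. Energies are given in electronic energy at ωB97M-V/def2-TZVP//B3LYP-D3(BJ)/def2-SVP in the gas phase and a barrier is counted from the separated molecules, unless something else is named. The calculation gives a 20.3 kcal/mol barrier above the separated molecules, in electronic energy at ωB97M-V/def2-TZVP//B3LYP-D3(BJ)/def2-SVP in the gas phase. On the height of this climb, the blind forecast of 27.0 kcal/mol for the barrier in electronic energy above the separated molecules at ωB97M-V/def2-TZVP//B3LYP-D3(BJ)/def2-SVP in the gas phase came out 6.7 kcal/mol too high.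

That is the bare electronic energy, and each further kind of energy starts from it. Zero-point energy is the vibrational energy that a molecule keeps even at absolute zero. Including it brings a 22.4 kcal/mol barrier above the separated molecules, in electronic energy with zero-point energy at ωB97M-V/def2-TZVP//B3LYP-D3(BJ)/def2-SVP in the gas phase. Next comes a 21.4 kcal/mol barrier above the separated molecules, in enthalpy at ωB97M-V/def2-TZVP//B3LYP-D3(BJ)/def2-SVP in the gas phase. The step to free energy brings a 37.4 kcal/mol barrier above the separated molecules, in free energy (harmonic, 1 atm) at ωB97M-V/def2-TZVP//B3LYP-D3(BJ)/def2-SVP in the gas phase. Going from electronic energy to free energy (harmonic, 1 atm) at B3LYP-D3(BJ)/def2-SVP in the gas phase raises the barrier, counted from the separated molecules, by 17.1 kcal/mol. Treating the low modes differently brings a 37.5 kcal/mol barrier above the separated molecules, in free energy (low modes after Grimme, 1 atm) at ωB97M-V/def2-TZVP//B3LYP-D3(BJ)/def2-SVP in the gas phase. The standard state is the remaining choice, and there a 35.6 kcal/mol barrier above the separated molecules, in free energy (low modes after Grimme, 1 M) at ωB97M-V/def2-TZVP//B3LYP-D3(BJ)/def2-SVP in the gas phase stands beside a 35.5 kcal/mol barrier above the separated molecules, in free energy (harmonic, 1 M) at ωB97M-V/def2-TZVP//B3LYP-D3(BJ)/def2-SVP in the gas phase.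

Finally, consider where the step leads. The step ends with a -2.5 kcal/mol reaction energy between the separate, relaxed molecules of the two sides, in electronic energy at ωB97M-V/def2-TZVP//B3LYP-D3(BJ)/def2-SVP in the gas phase. The blind forecast of -4.0 kcal/mol for the reaction energy in electronic energy between the separate, relaxed molecules of the two sides at ωB97M-V/def2-TZVP//B3LYP-D3(BJ)/def2-SVP in the gas phase came out 1.5 kcal/mol too low, which counts as a hit. The path itself shows a 6.1 kcal/mol reaction energy between the minima at the two ends of the path, in electronic energy at ωB97M-V/def2-TZVP//B3LYP-D3(BJ)/def2-SVP in the gas phase. The same path also carries a 12.5 kcal/mol reaction energy between the minima at the two ends of the path, in electronic energy at B3LYP-D3(BJ)/def2-SVP in the gas phase.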